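`C[N+:4](C)([CH2-:5])[CH2:8][CH2:9]C#N`

Which of H9-C5, H9-C9 and C8-N4 have to be made, and which broken, in `C[N+:4](C)([CH2-:5])[CH2:8][CH2:9]C#N>>C[N:4](C)[CH3:5].N#C[CH:9]=[CH2:8]`? The step drawn here, read from left to right, is an alpha',beta elimination of a free ammonium ylide over five centres, the ylide carbon taking the beta hydrogen, giving an alkene and a tertiary amine. You make one bond, H9-C5, and you break two, H9-C9 and C8-N4. What stands on the left? A single molecule, `[CH2-:5][N+:4](C)(C)[CH2:8][CH2:9]C#N`, in which N4 has a positive formal charge and carries two methyl groups, the methylene C5 with its negative formal charge, and a chain of two carbons, C8 and then C9. Where is the cyano group? On C9, which also holds H9. What stands on the right? Two neutral molecules. One is trimethylamine, `C[N:4](C)[CH3:5]`, where N4 carries three methyl groups and C5 is one of them, now with the former H9 on it. The other is acrylonitrile, `[CH2:8]=[CH:9]C#N`, with C8 as its methylene end. C9-C8 rises to a double bond. All energies are electronic energies in the gas phase; reaction energies are differences between the separate, relaxed molecules of the two sides; both levels are run on one set of geometries, from B3LYP-D3(BJ)/def2-SVP. For this step the calculation gives a reaction energy of -41.3 kcal/mol at B3LYP-D3(BJ)/def2-SVP and of -41.9 kcal/mol at B3LYP-D3(BJ)/def2-TZVP: the reaction energy shifts by -0.6 kcal/mol. Among the 35 steps counted for this class, the shift has a median of -2.2 kcal/mol, eight of ten from -3.3 kcal/mol to -1.0 kcal/mol; among those counted, this step lies over that span. For a further step in this class, the class's rule gives that step's reaction energy at B3LYP-D3(BJ)/def2-TZVP as the one at B3LYP-D3(BJ)/def2-SVP less 2.2 kcal/mol, with a margin of 1.2 kcal/mol (how far that span reaches from its median); that margin is on the change of level alone; a margin of more than half the median (1.2 kcal/mol on 2.2 kcal/mol) leaves the sign of the shift settled in eight cases of ten and its size open between -3.3 kcal/mol and -1.0 kcal/mol: what carries over is which way, not how far. Worked on this step, -41.3 kcal/mol less 2.2 kcal/mol makes -43.5 kcal/mol; the value computed at B3LYP-D3(BJ)/def2-TZVP is -41.9 kcal/mol; the two values lie 1.6 kcal/mol apart, outside the margin; if the 2.2 kcal/mol is left out, the gap comes to 0.6 kcal/mol, which is less: this step fares better without the rule.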